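Two aryl groups stand at the ends of the reacting chain in the step as drawn, `N#Cc1cccc([C:5](=[O:3])[N-:7][N+:6]#[C:8]c2ccccc2)c1>>N#Cc1cccc(-[c:5]2[o:3][c:8](-c3ccccc3)[n:6][n:7]2)c1`. The one on C5 is a phenyl ring with a cyano group meta to the point of attachment; the one on C8 is an unsubstituted phenyl ring. As drawn, from left to right, this step is a ring closure of an N-acyl nitrile imine to a 1,3,4-oxadiazole.

In the reactant, C5 is a carbonyl carbon: it bears the cyano-substituted ring, a double bond to O3 and a single bond to N7. N7 carries the formal negative charge and is bonded to N6, which carries the formal positive charge. N6 is joined to C8 by a triple bond, and C8 has the phenyl ring as its one other substituent. The chain runs C5, N7, N6, C8, and O3 has C5 as its sole neighbour.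

The step joins C8 to the oxygen at the far end of this chain. C8-O3 forms, and it is the one new connection between atoms; no connection is lost, and the remaining changes are changes of bond order. C5-O3 drops to a single bond. N7-C5 rises to a double bond. C8-N6 drops from the triple bond of the reactant to a double bond.

The product `N#Cc1cccc(-c2nnc(-c3ccccc3)o2)c1` holds a new five-membered ring of one oxygen, two nitrogens and two carbons, and it is drawn with no formal charges. Each aryl group now stands on a ring carbon bonded to the ring oxygen, and the two ring nitrogens bear no substituent.

Gas phase, electronic energies, barriers from the reactant at its lowest located minimum; the geometries come from B3LYP-D3(BJ)/def2-SVP. From B3LYP/def2-SVP to B3LYP-D3(BJ)/def2-SVP this step's barrier goes from 8.1 kcal/mol to 6.9 kcal/mol: by -1.2 kcal/mol. That move has a median of -1.2 kcal/mol in its class (44 steps computed alike) and runs from -1.3 kcal/mol to -0.9 kcal/mol in eight of ten: this step lies inside that span. For a next step of this class computed alike: add the class's median to the barrier at B3LYP/def2-SVP and allow for 0.3 kcal/mol: so near the sum came to the barrier at B3LYP-D3(BJ)/def2-SVP in eight of ten or more of these steps. On this step itself 8.1 kcal/mol with the median added gives 6.9 kcal/mol, 0.0 kcal/mol from the 6.9 kcal/mol at B3LYP-D3(BJ)/def2-SVP: within that allowance.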